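`CC(C)/[CH:9]=[S+:5]/[O-:4].CC(C)O[CH:2]=[CH2:6]`

What does this step do at its labelled atoms, and what margin belongs on the barrier of a further step of its class? An isopropyl group and one hydrogen sit on C9 of the sulfine, and an isopropoxy group and one hydrogen sit on C2 of the alkene, as drawn in `CC(C)/[CH:9]=[S+:5]/[O-:4].CC(C)O[CH:2]=[CH2:6]>>CC(C)O[C@H:2]1[C@@H:9](C(C)C)[S:5][O:4][CH2:6]1`. The step drawn here, read from left to right, is a 1,3-dipolar cycloaddition of a sulfine (a thiocarbonyl oxide) to an alkene. This sulfine has two forms, and this step starts from the one with the larger group on carbon across from the oxygen; its barrier and reaction energy count from that form alone. In the sulfine, C9 is double-bonded to S5, which carries the positive formal charge and is bonded to O4, the atom with the negative formal charge. In the alkene, C2 is double-bonded to C6, a methylene end. The new bond C9-C2 joins the sulfine carbon to the alkene carbon that bears the isopropoxy group. The new bond O4-C6 joins the sulfine oxygen to the methylene end. C9-S5 drops to a single bond, and C2-C6 drops to a single bond. The product is a neutral five-membered ring that runs C2, C9, S5, O4, C6 and back to C2, with C2 and C9 as its two stereocentres. At the saddle point the five reacting atoms form a ring, endo with the isopropoxy group as the reference. All barriers rest on electronic energies from B3LYP-D3(BJ)/def2-SVP; each barrier stands above the separated molecules; nothing was optimised in a solvent model: the gas-phase geometries are kept, and the energy in such a model is computed on them as they are. In the gas phase this step's barrier is 13.2 kcal/mol; in a conductor-like polarizable continuum model of acetonitrile it is 15.7 kcal/mol, a shift of +2.5 kcal/mol with the change of medium. Taking the 492 counted steps of the class together, the median shift of the barrier is +2.5 kcal/mol; eight of ten lie between +1.2 kcal/mol and +3.6 kcal/mol; this step is one of the counted; it lies within that span. For a further step that belongs to this class, the class's rule gives that step's barrier in the conductor-like model of acetonitrile as the one in the gas phase plus 2.5 kcal/mol, plus or minus 1.3 kcal/mol, the farthest that the span runs from its median; what the margin covers is the shift's spread among the counted steps, not a model's error; at 1.3 kcal/mol the margin is over half of the median's 2.5 kcal/mol: the rule says which way the barrier shifts rather than how far. For the step at hand, 13.2 kcal/mol plus 2.5 kcal/mol gives 15.7 kcal/mol, the very value computed in the conductor-like model of acetonitrile, to the tenth; had nothing been added, 2.5 kcal/mol would lie between the two. Oxidised sulfur needs a larger basis than def2-SVP. With the geometries unchanged, a better level, ωB97M-V/def2-TZVP, gives this step a gas-phase barrier of 26.4 kcal/mol.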